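Both paths start from the same two molecules: the diene `N#C/[CH:5]=[CH:7]/[CH:4]=[CH2:8]`, with a cyano group on C5 and a methylene end at C8, and the thioketone `c1coc([C:2](c2ccco2)=[S:9])c1`, with two furan rings on C2 and sulfur as S9. The four diene carbons C5, C7, C4 and C8 join C2 and S9 of the thioketone in the new ring. Each product holds a six-membered ring. The cyano group and the two furan rings take no part in the drawn bond changes.

Much of the drawn change is common ground. C7-C4 rises to a double bond. C5-C7 drops to a single bond, and C4-C8 drops to a single bond. C2-S9 drops to a single bond on both branches as well.

The fork lies in which diene end each atom of the thioketone bonds to. In the sulfur at less substituted end path, C8-S9 forms and C5-C2 forms: `N#C/[CH:5]=[CH:7]/[CH:4]=[CH2:8].c1coc([C:2](c2ccco2)=[S:9])c1>>N#C[C@H:5]1[CH:7]=[CH:4][CH2:8][S:9][C:2]1(c1ccco1)c1ccco1`, with the product `N#C[C@H:5]1[CH:7]=[CH:4][CH2:8][S:9][C:2]1(c1ccco1)c1ccco1`. In the sulfur at more substituted end path, C5-S9 forms and C8-C2 forms, and the product is `N#C[C@@H:5]1[CH:7]=[CH:4][CH2:8][C:2](c2ccco2)(c2ccco2)[S:9]1`. One product has C2 bonded to the carbon with the cyano group; the other has C2 bonded to the methylene carbon.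

Three questions stand open. How far has each new bond come at each transition state? How high is each barrier? What tells the two transition states apart?

Progress along a forming bond can be read from its bond order, and bond orders are Wiberg bond orders in the IAO basis, at B3LYP-D3(BJ)/def2-SVP. Start with the pair C5-C2 and C8-S9. C5-C2 has made 24% of its change in bond order at the transition state of the sulfur at less substituted end path, and C8-S9 has made 80% of its change in bond order. Now the pair C8-C2 and C5-S9 on the other branch of the fork. C8-C2 has made 35% of its change in bond order at the transition state of the sulfur at more substituted end path, and C5-S9 has made 54% of its change in bond order.

The next question is the height of each saddle point. Energies are given in electronic energy at ωB97M-V/def2-TZVP//B3LYP-D3(BJ)/def2-SVP in the gas phase and a barrier is counted from the separated molecules, unless something else is named. Set side by side, going from the sulfur at less substituted end path to the sulfur at more substituted end path raises the barrier in electronic energy above the separated molecules at ωB97M-V/def2-TZVP//B3LYP-D3(BJ)/def2-SVP in the gas phase by 6.2 kcal/mol, from 9.0 kcal/mol to 15.2 kcal/mol. On the verdict of these barriers, the sulfur at less substituted end path is favoured over the sulfur at more substituted end path, of the paths computed. For the two products, the reaction energy in electronic energy between the separate, relaxed molecules of the two sides at ωB97M-V/def2-TZVP//B3LYP-D3(BJ)/def2-SVP in the gas phase on the sulfur at less substituted end path, -30.4 kcal/mol, and that on the sulfur at more substituted end path, -30.3 kcal/mol, are about the same.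

What differs at the two saddle points themselves? How far have the forming bonds come on average? The mean share of their change in bond order that the two forming bonds have made at the transition state of the sulfur at more substituted end path, 44%, is smaller than that at the transition state of the sulfur at less substituted end path, 52%. How evenly do the two new bonds advance within each structure? The synchronicity at the transition state of the sulfur at less substituted end path, 0.45, is smaller than that at the transition state of the sulfur at more substituted end path, 0.79. Which new bond has come further on each branch? At the transition state of the sulfur at less substituted end path, C5-C2 is less advanced than C8-S9. On the other branch, C5-S9 is further along than C8-C2 at the transition state of the sulfur at more substituted end path. And where along the reaction path do the saddle points stand? The transition state is central in both paths. A last comparison returns to the barriers: the barrier in electronic energy above the separated molecules at B3LYP-D3(BJ)/def2-SVP in the gas phase on the sulfur at more substituted end path, 12.1 kcal/mol, is higher than that on the sulfur at less substituted end path, 3.4 kcal/mol.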